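`CO[C:8]1=[CH:6][CH:9]=[CH:2][C@@H:1]1[SiH3:3]>>CO[C@@:8]1([SiH3:3])[CH:6]=[CH:9][CH:2]=[CH:1]1`

`c1cncc([C:8]2=[CH:6][CH:9]=[CH:2][C@H:1]2[SiH3:3])c1>>c1cncc([C@@:8]2([SiH3:3])[CH:1]=[CH:2][CH:9]=[CH:6]2)c1`

Each of the two reactions drawn here, read from left to right, is a [1,5]-sigmatropic shift of a silyl group around a cyclopentadiene ring.

The ring and its labels stay the same in the methoxy member and the 3-pyridyl member. Each reactant is a five-membered carbon ring, running C1, C2, C9, C6, C8 and back to C1, with double bonds drawn at C8-C6 and C9-C2. C1 is the one saturated ring atom, and it bears a hydrogen and the silyl group, attached through Si3. C8 is a ring neighbour of C1. In the same step, Si3-C8 forms and Si3-C1 breaks. C1-C2 and C6-C9 each rise to a double bond, and C8-C6 and C9-C2 each drop to a single bond. The one group that differs stands on C8: a methoxy group, attached through its oxygen, in the methoxy member, and a 3-pyridyl group, attached through a ring carbon, in the 3-pyridyl member. It therefore sits directly on the atom where the new bond to silicon forms, next to C1, where the old one breaks. Each product is a cyclopentadiene in which C8 is the saturated ring atom, bearing the silyl group and the varied group on the same carbon, while C1 keeps its hydrogen.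

No lower barrier is named where the two lie within 1.0 kcal/mol; a barrier means, for both members, the height above the reactant at its lowest located minimum; the geometries come from B3LYP-D3(BJ)/def2-SVP for both levels; all barriers here are electronic energies in the gas phase.

The methoxy member comes to a barrier of 20.9 kcal/mol at B3LYP-D3(BJ)/def2-SVP, the 3-pyridyl member to one of 17.2 kcal/mol; the gap is 3.7 kcal/mol, and the lower barrier is the 3-pyridyl member's.

The methoxy member's barrier stands at 19.3 kcal/mol and the 3-pyridyl member's at 14.6 kcal/mol at ωB97M-V/def2-TZVP: the two lie 4.7 kcal/mol apart, and the 3-pyridyl member has the lower barrier.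

The methoxy member's barrier moves by -1.6 kcal/mol from B3LYP-D3(BJ)/def2-SVP to ωB97M-V/def2-TZVP, the 3-pyridyl member's by -2.6 kcal/mol; with its sign, as the 3-pyridyl member's barrier less the methoxy member's, the gap reads -3.7 kcal/mol and then -4.7 kcal/mol: a move of 1.0 kcal/mol.

With 132 pairs of 107 reactions of this class counted, the same change of level moves a barrier by 1.8 kcal/mol in the median and a pair's gap by 0.6 kcal/mol, sizes without sign; eight of ten gaps move by 1.0 kcal/mol or less; the order that is called at B3LYP-D3(BJ)/def2-SVP, in 98 pairs, stands at ωB97M-V/def2-TZVP in 96, is turned round in none and is too close to call in 2; the count holds this pair too.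

For a further pair of this class, the gap at ωB97M-V/def2-TZVP is estimated as the gap at B3LYP-D3(BJ)/def2-SVP, plus or minus 1.0 kcal/mol in eight cases of ten; the barriers themselves move at least twice as far: 1.8 kcal/mol in the median against 0.6 kcal/mol; the 1.0 kcal/mol comes from the spread of the gaps' moves and holds nothing of the error of either level.

For this pair the gap's move is 1.0 kcal/mol: within the 1.0 kcal/mol of eight in ten; the order of the two holds, with the 3-pyridyl member the lower at B3LYP-D3(BJ)/def2-SVP as at ωB97M-V/def2-TZVP.

How often such an estimate holds was counted on some computed cases of the class; for further cases it may hold less often.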